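`[H]/[C-:1]=C(\N)[N+:2]([C:9](=C)C)=[CH2:4]`

How far does the barrier of this rearrangement of one molecule differ between two kinds of calculation, and what is to be allowed for on a next step of its class? C9-C1 has to be made and C9-N2 has to be broken in `[H]/[C-:1]=C(\N)[N+:2]([C:9](=C)C)=[CH2:4]>>C=[C:9](C)/[CH:1]=C(/N)[N:2]=[CH2:4]`. In this step, as in every member of its class, a carbon-carbon bond forms and a carbon-nitrogen bond breaks; the members are steps that start from one molecule, all from a public data set and recomputed here. The class takes in which changing bonds share an atom and leaves out all else in a structure; in size the members go up to 10 non-hydrogen atoms. The reactant `[H]/[C-:1]=C(\N)[N+:2](=[CH2:4])[C:9](=C)C` is neutral overall and carries two formal charges, a minus on C1 and a plus on N2. C1 bears one hydrogen and a double bond to an unlabelled carbon. That carbon also bears an amino group and N2, so C1 and N2 stand one atom apart. As drawn, the hydrogen on C1 stands cis to the amino group. N2 has three carbon neighbours: the unlabelled carbon, C9, and the methylene carbon C4, which it holds by a double bond. C9 bears a methyl group and a double bond to a terminal methylene carbon, and with these it forms an isopropenyl group on N2. New in the product `[CH2:4]=[N:2]/C(N)=[CH:1]\[C:9](=C)C` is the C9-C1 bond: C1 now bears the isopropenyl group and its hydrogen, with C9 cis to N2 across the double bond, N2 has two carbon neighbours, and neither atom has a formal charge. Geometries from B3LYP-D3(BJ)/def2-SVP; on them electronic energies in the gas phase, barriers from the minimum at the reactant end of the path. +1.5 kcal/mol: by so much this step's barrier moves from B3LYP-D3(BJ)/def2-SVP, 13.3 kcal/mol, to ωB97M-V/def2-TZVP, 14.8 kcal/mol. For that change the class's median is +0.3 kcal/mol over 155 steps computed alike; eight of ten lie between -5.1 kcal/mol and +6.3 kcal/mol; this step lies inside that span. In the median the class hardly moves, by +0.3 kcal/mol: what matters is the allowance; what carries over to a next step computed alike is the barrier at B3LYP-D3(BJ)/def2-SVP plus the class's median, with an allowance of 6.0 kcal/mol, as an estimate of the barrier at ωB97M-V/def2-TZVP: of the steps counted, eight of ten or more bear that out. Taken as it is, this step's barrier at B3LYP-D3(BJ)/def2-SVP misses the one at ωB97M-V/def2-TZVP by 1.5 kcal/mol; the class's median added gives a sum of 13.6 kcal/mol, 1.2 kcal/mol away: within the allowance. The 155 steps counted include this step.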